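Start at the reactant end of the path, where every bond is still as drawn. The whole step reads `CC(C)O[C:8]1=[C:3](C)[CH2:2][S:7](=O)(=O)[CH2:1]1>>CC(C)O[C:8]([C:3](C)=[CH2:2])=[CH2:1].O=[S:7]=O`. On the left stands one molecule, `C[C:3]1=[C:8](OC(C)C)[CH2:1][S:7](=O)(=O)[CH2:2]1`, a five-membered ring of four carbons and one sulfur. Walk round that ring from the sulfur. S7 carries two oxygens, each doubly bonded, and it is joined to two methylene carbons, C1 and C2. C1 is bonded to C8, C2 is bonded to C3, and C8 and C3 share the one carbon-carbon double bond of the ring. On the right stand two molecules, the diene `C=C(C)C(=C)OC(C)C` and sulfur dioxide, `O=S=O`. The step drawn here, read from left to right, is a cheletropic loss of sulfur dioxide from a 3-sulfolene to a diene.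

Now the atoms, one bond at a time. C1-S7 breaks. C2-S7 breaks. Both of these bonds belong to the same sulfur, so S7 leaves the carbons entirely, taking its two oxygens with it, and the ring is gone. The carbons then rearrange their double bonds. C1-C8 rises to a double bond. C3-C2 rises to a double bond. C8-C3 drops to a single bond. No carbon-carbon link is made or broken outright: the four carbons stay joined in the same sequence, C1, C8, C3, C2, and what was a ring segment with its double bond in the middle becomes an open chain with a double bond at each end and a single bond in the middle.

Next, what these carbons carry. C8 bears an isopropoxy group, attached through its oxygen, and this group stays on C8 in the diene. C3 bears a methyl group, and this group stays on C3. Both carbons of the ring double bond are therefore substituted, each with a different group. C1 and C2 carry hydrogens and no other group: each is a methylene in the ring and a methylene end in the diene. The two sides of the ring differ by their neighbours. C1 stands next to the carbon with the isopropoxy group, and C2 stands next to the carbon with the methyl group.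

Energies are electronic, at B3LYP-D3(BJ)/def2-SVP in the gas phase, counted from the minimum at the reactant end of the path; how far a bond has come means the share made of its change in Wiberg bond order between the path's two ends. 18.0 kcal/mol up to the saddle point, -2.4 kcal/mol from end to end of the path. The saddle point in numbers: C1-S7 2.05 Å (bond order 0.53) and C2-S7 2.37 Å (bond order 0.33). There the two breaking bonds have come 45% of their way on the mean; in its class, 408 steps computed alike, the median is 54% and eight of ten lie between 50% and 58%: this step lies under the lower end of that span. Cut in two at their median reaction energy, +1.1 kcal/mol, these steps stand so: the half with the lower reaction energies has its saddle points at a median of 54%, the other half at 55%: within a point of each other: in this class the two halves do not part; this step is of the half with the lower reaction energies. The 87 classes computed alike, cut in three by their median reaction energies: in the most downhill third (-107.9 kcal/mol to -31.5 kcal/mol) the classes' saddle points lie at a median of 27%, in the middle third at 39%, in the third at the uphill end (-9.5 kcal/mol to +39.7 kcal/mol) at 51%; this step's class, at +1.1 kcal/mol, is of the last third; for related steps textbooks know this direction, the more downhill the earlier the saddle point, as the Hammond postulate. In this step's class the bonds have come within 4 points of the class's median in eight of ten or more of the steps: so much to allow for on a next step of the class. Oxidised sulfur needs a larger basis than def2-SVP. With the geometries unchanged, a better level, ωB97M-V/def2-TZVP, gives this step a barrier of 31.7 kcal/mol. For steps of this kind ωB97M-V/def2-TZVP puts the reaction energy about 13 kcal/mol higher than B3LYP-D3(BJ)/def2-SVP does, which would make it about +11 kcal/mol for this step. In electronic energy the step is therefore uphill, not downhill. At ωB97M-V/def2-TZVP the median reaction energy for this step's class would be about +14 kcal/mol in place of +1.1 kcal/mol.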